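Which groups sit on the reacting atoms? In `[H]/[N:1]=[CH:3]\C` the imine carbon C3 bears one methyl group and one hydrogen, and N1 bears a hydrogen. In `C[CH:5](C)[CH2:7][OH:9]` the carbon C5 bears two methyl groups and a hydrogen and is bonded to the methylene carbon C7. C7 is bonded to the hydroxyl oxygen O9, and O9 bears H9.

Which bonds have to change? The products are the amine `C[CH:5](C)[CH:3](C)[NH2:1]` and `[CH2:7]=[O:9]`. C5-C3 forms and H9-N1 forms. C5-C7 breaks and O9-H9 breaks. C7-O9 rises to a double bond, and C3-N1 drops to a single bond. The six reacting atoms make a ring of six at the transition state.

What would one expect from the drawings alone? The forecaster reasoned that C5 is a saturated secondary carbon with no pi system to support its transfer. Breaking one unactivated carbon-carbon bond while making another at that carbon should therefore be very costly. The forecaster judged that the two sides should differ little in energy, since a carbonyl double bond is gained where an imine double bond is lost. The hydrogen transfer was expected to be the easy part, with the imine nitrogen pictured as a good base. The forecaster concluded that the saddle point would be dominated by the carbon transfer, so that H9 should sit largely on N1. H9-N1 should then be a slightly stretched bond, and O9-H9 was expected to be stretched to a long contact. The forecaster thought some oxygen-hydrogen bond order would remain, and it guessed H9-N1 to be slightly further along than O9-H9.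

The RGD1 data set gives the saddle point and the energies: electronic energies at B3LYP-D3/TZVP in the gas phase, each side as the set optimised it, each molecule on its own. Ours, on the set's geometries, are the bond orders (Wiberg, IAO basis) and the IAO charges, at B3LYP-D3(BJ)/def2-SVP. The set assigned the saddle point to this reaction with a trained classifier, and it reports no path followed from it at a DFT level.

How long are the four bonds at the saddle point? The optimised structure has C5-C3 at 2.71 Å and H9-N1 at 1.06 Å and C5-C7 at 2.31 Å and O9-H9 at 1.58 Å at the transition state. For the new bond to nitrogen, the forecast of 1.07 Å for H9-N1 was 0.01 Å too long, which counts as a hit. The forecast of 1.60 Å for O9-H9 was 0.02 Å too long, which counts as a hit.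

How far has each bond come? By bond order, H9-N1 has made 78% of its change in bond order, and O9-H9 has made 81% of its change in bond order. On these two bonds to hydrogen: the blind forecast that H9-N1 would be further along than O9-H9 at the transition state stays open: the calculation does not settle it. Among the carbon bonds, C5-C7 has made 60% of its change in bond order at the transition state, and C5-C3 has made 29% of its change in bond order. O9-H9 is further along than C5-C7 at the transition state, and at the transition state, C5-C7 is further along than C5-C3.

Where does the saddle point stand between the two sides? On average the four forming and breaking bonds stand at 62% of their change in bond order at the transition state, and the transition state is late.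

How high is the barrier? The calculation finds a barrier of 63.4 kcal/mol above the separate reactants. As to that height, the blind forecast of 70.0 kcal/mol for the barrier was 6.6 kcal/mol too high.

How do the two sides compare? Reactants and products are set apart by a reaction energy that comes to 0.8 kcal/mol. The way back has a reverse barrier of 62.6 kcal/mol above the separate products. A second calculation, at the more reliable ωB97M-V/def2-TZVP//B3LYP-D3(BJ)/def2-SVP and with each molecule at its lowest located minimum, gives this step a forward barrier of 73.6 kcal/mol.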